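The forecaster could see the drawn structures, the list of bonds that change, and the method to be used. It could see no energy, no distance and no bond order. The open chain is `N/[CH:5]=[C:6](N)/[C:3](N)=[N:4]\O`, and the ring made from it is `N[C@H:5]1[N:4](O)[C:3](N)=[C:6]1N`. In the chain, C5 is double-bonded to C6, C6 is single-bonded to C3, and C3 is double-bonded to N4. N4 carries the hydroxy group, and each of the three carbons carries an amino group. C5 and N4 are the two ends of this four-atom chain. The new bond C5-N4 forms and closes a ring of four atoms. In the drawn product C6-C5 drops to a single bond, C3-C6 rises to a double bond, and C3-N4 drops to a single bond.

The forecaster reasoned that the two ends of the chain would have to twist before they could overlap, and it thought that such a closure should cost a good deal of energy. The forecaster thought that the amino groups and the hydroxy group might ease the step without changing its nature. The forecaster expected the small ring to lie above the open chain in energy. The forecaster inferred that the transition state should therefore look like the ring, with the two ends already drawn close, and it guessed a late transition state.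

Now to what the calculation gives, geometry before energy. On the course of the path, the path has a single stage. At the saddle point the calculation finds a C5-N4 distance of 2.17 Å at the transition state, to be set beside a C5-N4 distance of 1.56 Å at the product end of the path. A word on definitions is needed here: the bond orders are of Wiberg's kind, in the IAO basis and the charges are IAO charges, at B3LYP-D3(BJ)/def2-SVP. The calculation gives a C5-N4 bond order of 0.42 at the transition state, and C5-N4 has made 45% of its change in bond order. The other three ring bonds show a C6-C5 bond order of 1.15, a C3-C6 bond order of 1.48 and a C3-N4 bond order of 1.19. For the two ends that join, the calculation gives a charge of 0.05 e on C5 and a charge of -0.29 e on N4.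

For the energies, barriers are counted from the minimum at the reactant end of the path; unless something else is named they are given in electronic energy, in the gas phase, at M06-2X/def2-TZVP//B3LYP-D3(BJ)/def2-SVP. The calculation gives a barrier of 52.5 kcal/mol in electronic energy above the minimum at the reactant end of the path at M06-2X/def2-TZVP//B3LYP-D3(BJ)/def2-SVP in the gas phase. For the step as a whole it gives a reaction energy of 23.5 kcal/mol in electronic energy between the minima at the two ends of the path at M06-2X/def2-TZVP//B3LYP-D3(BJ)/def2-SVP in the gas phase.

That leaves the three guesses. On the height of the climb, the blind forecast of 38.0 kcal/mol for the barrier in electronic energy above the minimum at the reactant end of the path at M06-2X/def2-TZVP//B3LYP-D3(BJ)/def2-SVP in the gas phase came out 14.5 kcal/mol too low. On the distance between the joining ends, the blind forecast of 1.98 Å for C5-N4 at the transition state came out 0.19 Å too short. On where the saddle point lies along the path, the blind forecast that the transition state would be late does not hold: the transition state is central.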